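Come up to the board with me and read the groups off the drawing. What sits on the reacting atoms of `C[Si](C)(C)Oc1ccc(-[c:6]2[n:1][s:7][c:5](=O)[o:3]2)cc1`? C6 bears a benzene ring, and that ring carries, at the position opposite its link to C6, an oxygen with a trimethylsilyl group on it. What does C5 bear? A carbonyl oxygen, drawn outside the ring. N1, S7 and O3 bear no substituent at all. Now count round the heterocycle and you reach five atoms, so you are looking at a five-membered ring. Its atoms run C6, N1, S7, C5, O3 and back to C6. You can see that O3 stands between the two carbons, and that S7 is bonded to N1 on one side and to C5 on the other.

Now take the whole step: `C[Si](C)(C)Oc1ccc(-[c:6]2[n:1][s:7][c:5](=O)[o:3]2)cc1>>C[Si](C)(C)Oc1ccc([C:6]#[N+:1][S-:7])cc1.O=[C:5]=[O:3]`. The step drawn here, read from left to right, is a loss of carbon dioxide from a 1,3,4-oxathiazol-2-one to a nitrile sulfide.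

What has to happen between the two sides? Look at O3. On the left it is bonded to both C6 and C5, and on the right it is bonded to C5 alone, so C6-O3 breaks. Now look at C5. On the left it is bonded to S7, and on the right its only partners are two oxygens, so S7-C5 breaks. That gives you two bonds that break, and no new bond forms between atoms that were apart. What becomes of the bonds that remain? C5-O3 rises to a double bond, and C5 leaves with O3 and the carbonyl oxygen as carbon dioxide. In the other product, C6-N1 is drawn as a triple bond, with the benzene ring still on C6. The nitrogen-sulfur bond stays, and you now find a formal plus charge on N1 and a formal minus charge on S7. Does anything happen at the silicon? No: the trimethylsilyl group and its oxygen come through as drawn, on the same benzene ring. How high does this step climb, and how far have C6-O3 and S7-C5 come at its saddle point?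

How far a bond has come means the share that it has made of its change in Wiberg bond order between the path's two ends; energies are electronic, at B3LYP-D3(BJ)/def2-SVP, in the gas phase, counted from the minimum at the reactant end of the path. This step's barrier is 33.0 kcal/mol and its reaction energy +8.5 kcal/mol. The saddle point has C6-O3 at 2.07 Å (bond order 0.26) and S7-C5 at 2.17 Å (bond order 0.54). 61%: so far, on the mean, the two breaking bonds have come at the saddle point; over 44 steps of the class, computed alike, the median is 62%, and the middle eight tenths run from 61% to 63%: this step lies at the lower edge of that span. Cut in two at their median reaction energy, +8.6 kcal/mol, these steps part so: the less uphill half has its saddle points at a median of 62%, the other half at 62%: in this class the two halves do not part clearly; this step is of the less uphill half. Three classes computed alike, in the order of their median reaction energies, each with that median and with the median of how far the bonds have come at its saddle points: 205 steps of the kind a 1,3-dipolar cycloaddition of a nitrile sulfide to an alkyne: -75.4 kcal/mol, 18%; 614 steps of the kind a hetero-Diels-Alder reaction of a diene with a heterodienophile: -15.4 kcal/mol, 43%; this step's own class, 44 steps: +8.6 kcal/mol, 62%. In 100 of every 100 steps of this step's class the bond that stands in C6-O3's place is further along at the saddle point than the one in S7-C5's, in 0 the other way round; in 0 the two are level or no call can be made; in this step C6-O3 is the further along. On the same geometries the more reliable ωB97M-V/def2-TZVP gives this step a barrier of 40.3 kcal/mol. ωB97M-V/def2-TZVP also gives this step a reaction energy of +17.0 kcal/mol, though it may overshoot there. At ωB97M-V/def2-TZVP the median reaction energy for this step's class would be about +18 kcal/mol in place of +8.6 kcal/mol. At ωB97M-V/def2-TZVP the median reaction energy for the 1,3-dipolar cycloaddition of a nitrile sulfide to an alkyne would be about -83 kcal/mol in place of -75.4 kcal/mol.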